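The step reads `C[C:3]#[N+:5][N-:7]/[C:2](C)=[N:8]/c1cccc(Cl)c1>>C[c:3]1[n:5][n:7][c:2](C)[n:8]1-c1cccc(Cl)c1`. On the left, a methyl group sits on C3, a second methyl group sits on C2, and a chlorine-bearing phenyl ring sits on N8, while N5 carries the formal positive charge and N7 the formal negative charge. The step drawn here, read from left to right, is a ring closure of an N-imidoyl nitrile imine to a 4H-1,2,4-triazole.

The product is drawn with a five-membered ring. The one bond drawn as new is C3-N8, and no bond is drawn as breaking. The reactant has C3-N5 drawn triple, N7-C2 single and C2-N8 double, and C3-N5 drops to a double bond, N7-C2 rises to a double bond and C2-N8 drops to a single bond in the drawn product. How far has the new bond come at the transition state? How far have the three bonds beside it moved by then? And what charges do the two atoms of the new bond carry on the way there?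

The calculation locates a saddle point with a single imaginary frequency of 199i cm-1. Its geometry has C3-N8 at 2.47 Å at the transition state, against C3-N8 at 1.39 Å at the product end of the path. By bond order is meant the Wiberg bond order in the IAO basis, by charge the IAO charge, at B3LYP-D3(BJ)/def2-SVP. The forming bond carries a C3-N8 bond order of 0.17 at the transition state, and C3-N8 has covered 11% of the way to its product bond order. Around the ring, the same structure has an N7-C2 bond order of 1.21, a C3-N5 bond order of 2.29 and a C2-N8 bond order of 1.62. The saddle point is early, and along the path the bonds change in one stage. The two atoms of the new bond begin as C3 with a charge of 0.10 e at the reactant end of the path and N8 with a charge of -0.36 e. The saddle point has C3 with a charge of 0.16 e at the transition state and N8 with a charge of -0.35 e.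

How high is this point, and where does the step end? Unless something else is named, an energy here is an electronic energy at ωB97M-V/def2-TZVP on geometries from B3LYP-D3(BJ)/def2-SVP in the gas phase, and a barrier is counted from the reactant at its lowest located minimum. The calculation gives a barrier in electronic energy above the reactant at its lowest located minimum at ωB97M-V/def2-TZVP//B3LYP-D3(BJ)/def2-SVP in the gas phase that comes to 4.2 kcal/mol. The step ends with a -57.4 kcal/mol reaction energy in electronic energy between the separate, relaxed molecules of the two sides at ωB97M-V/def2-TZVP//B3LYP-D3(BJ)/def2-SVP in the gas phase.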